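`[CH2:4]=[CH:8]CN(C(=O)c1cc(NC(C)=O)cc(c1)NC(c1occc1)=O)c1c(OCC)ccc([c:7]1)C(C)=O`

How close do C7 and C8 stand at the transition state, where the aryl radical meets the allyl group?

The step as drawn is `[CH2:4]=[CH:8]CN(C(=O)c1cc(NC(C)=O)cc(c1)NC(c1occc1)=O)c1c(OCC)ccc([c:7]1)C(C)=O>>N(C(=O)C)c1cc(C(=O)N2C[C@H:8]([c:7]3c(C(=O)C)ccc(OCC)c32)[CH2:4])cc(NC(=O)c2ccco2)c1`.

In kind, the step is an attack of an aryl radical on an allyl group that closes a five-membered ring.

Look at the reactant. C7 is the radical carbon of the benzene ring. One neighbour of C7 carries the acetyl group, and the other carries the nitrogen. The next ring carbon beyond that nitrogen-bearing carbon holds the ethoxy group. Besides the benzene ring, the nitrogen holds two groups: the allyl group and a benzoyl group, whose own ring bears an acetylamino group and a furan amide. Along the allyl group, a methylene sits on the nitrogen, then comes C8, the inner alkene carbon, and then C4, the terminal one.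

Only one bond forms: C8-C7. C4-C8 drops to a single bond, and in the product C4 is a methylene radical hanging off the new ring.

Two questions on geometry are open. How far apart are C7 and C8 at the saddle point, and how much has C4-C8 stretched there?

For the new bond, the calculation gives C8-C7 at 2.26 Å at the saddle point, against a C8-C7 distance of 1.52 Å at the path's end. For the alkene bond, the optimised structures have a C4-C8 separation of 1.32 Å at the start of the path, a C4-C8 distance of 1.35 Å at the saddle point and a C4-C8 distance of 1.48 Å at the product end of the path.

How high is the climb to that geometry?

Both energies and geometries were computed with a neural network potential, OrbMol v2.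

Throughout, barriers count from the minimum at the start of the path, in gas-phase free energy (low modes after Grimme, 298 K, 1 atm).

The climb comes out as a barrier of 4.9 kcal/mol. One starting conformer lies behind the barrier.

And where does the step finish? Its balance is a reaction energy of -28.2 kcal/mol, between the two end minima. The potential imitates ωB97M-V in def2-TZVPD.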